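Start from the drawing alone: `C[C:1](=[CH2:2])[O:6][CH2:3]/[CH:7]=[CH:4]/c1ccc(Br)cc1>>C[C:1]([CH2:2][C@H:4](c1ccc(Br)cc1)[CH:7]=[CH2:3])=[O:6]`. C1 carries a methyl group and is bonded to O6. O6 links C1 to the methylene carbon C3. C2 is the methylene end of the double bond at C1. C4 is double-bonded to C7 and carries a para-bromophenyl group, and C7 joins C3.

Which bonds must change? C2-C4 forms and O6-C3 breaks. C1-O6 rises to a double bond, C2-C1 drops to a single bond, C3-C7 rises to a double bond and C7-C4 drops to a single bond.

The step drawn here, read from left to right, is a Claisen-type [3,3]-sigmatropic rearrangement of an allyl vinyl or allyl aryl ether, sulfide or amine.

The reacting atoms C1, C2, C4, C7, C3 and O6 form a ring of six atoms at the transition state, in the boat form.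

What should one expect from these structures alone? The forecaster reasoned that the boat arrangement and the aryl group on C4 would push the barrier up. It expected O6-C3 to break ahead of C2-C4 on the mistaken premise that oxygen should stabilise positive character developing at the allylic carbon; the departing oxygen instead stabilises negative character on the enolate-like fragment. It also expected the forming carbonyl to supply early driving force. The forecaster reasoned that the aryl group would stabilise the C4 terminus, so the carbon-oxygen bond should be stretched while C2-C4 was still long. The forecaster expected the step to stay concerted in a single stage. It concluded that advanced breaking and lagging formation would balance near the midpoint, which would make the transition state central.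

Now the calculation, and first its terms: the level is B3LYP-D3(BJ)/def2-SVP in the gas phase, the energies are given in electronic energy and a barrier is counted from the minimum at the reactant end of the path, unless something else is named. For the bonds, the charges are IAO charges and the bond orders are of Wiberg's kind, in the IAO basis.

Where do C2-C4 and O6-C3 stand on the climb? 27% of the way along the stretch of the path in which the bonds change, the electronic energy at B3LYP-D3(BJ)/def2-SVP in the gas phase lies 26.0 kcal/mol above the minimum at the reactant end of the path; C2-C4 measures 2.58 Å (bond order 0.13), O6-C3 measures 1.83 Å (0.58).

Where does the transition state lie along that stretch? 42% of the stretch of the path in which the bonds change lies before the transition state. The blind forecast that the transition state would be central holds: early or late is judged here by the bond orders: on average the two forming and breaking bonds have come 45% of their way at the transition state (early under 40%, late over 60%), which makes it central; the place on the way, in per cent of the stretch, is a second measure.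

And how high is it? The calculation finds a barrier that comes to 34.8 kcal/mol in electronic energy above the minimum at the reactant end of the path at ωB97M-V/def2-TZVP//B3LYP-D3(BJ)/def2-SVP in the gas phase. Beside it stands a barrier that comes to 28.4 kcal/mol in electronic energy above the minimum at the reactant end of the path at B3LYP-D3(BJ)/def2-SVP in the gas phase. The blind forecast of 34.0 kcal/mol for the barrier in electronic energy above the minimum at the reactant end of the path at B3LYP-D3(BJ)/def2-SVP in the gas phase lies 5.6 kcal/mol over the calculated value.

Which of the two bonds moves sooner? The blind forecast that O6-C3 would change before C2-C4 along the path holds: along the path C2-C4 lags behind O6-C3.

Where does each bond reach the halfway mark of its change? O6-C3 has made half of its change by 33% of the stretch of the path in which the bonds change, and C2-C4 has made half of its change by 60% of that stretch.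

Is one stage all there is, or does the path break into two? The blind forecast that the path would run in one stage holds: along the path the bonds change in one stage.

Beyond the saddle point, where do C2-C4 and O6-C3 stand now? 74% of the way along the stretch of the path in which the bonds change, the electronic energy at B3LYP-D3(BJ)/def2-SVP in the gas phase lies 18.8 kcal/mol above the minimum at the reactant end of the path; C2-C4 measures 2.06 Å (bond order 0.65), O6-C3 measures 2.34 Å (0.08).

From the point at 74% of that stretch the energy has 33.1 kcal/mol yet to fall to the minimum at the product end of the path. Across the whole step the calculation has a -14.3 kcal/mol reaction energy in electronic energy between the minima at the two ends of the path at B3LYP-D3(BJ)/def2-SVP in the gas phase.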